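Bonds to make and break, read off the labels in `CC(C)C[C:4]#[N+:2][CH-:8]/[CH:5]=[N:6]/C>>CC(C)C[c:4]1[n:6](C)[cH:5][cH:8][n:2]1`: C4-N6 forms and no bond breaks. As drawn, from left to right, this step is a ring closure of a C-imidoyl nitrile ylide to an imidazole.

The reactant is an open chain of five heavy atoms in the order C4, N2, C8, C5, N6, with further groups on its two ends. C4 carries the isobutyl group, attached through its methylene end, and has a triple bond to N2. N2 bears a formal positive charge, and its neighbour C8 bears a formal negative charge and one hydrogen. C8 has a single bond to C5, which also bears one hydrogen and has a double bond to N6. N6 carries the methyl group. The new bond joins the two ends of the chain. C4-N2, triple in the reactant, is a ring bond in the product. C8-C5 rises to a double bond. C5-N6 drops to a single bond. The product is a five-membered ring with two nitrogens, and it has no formal charges as drawn. C4 stands between N2 and N6 in that ring.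

The zero of every barrier is the reactant at its lowest located minimum; every structure stays as optimised in the gas phase; a solvent model changes the energy alone; the barriers told here are electronic energies, all at B3LYP-D3(BJ)/def2-SVP. This step's barrier is 3.8 kcal/mol in the gas phase and 4.0 kcal/mol in a conductor-like polarizable continuum model of toluene; the shift with the change of medium is +0.2 kcal/mol. Across the 77 steps counted in this class, eight of ten shifts lie from +0.2 kcal/mol to +0.7 kcal/mol, around a median of +0.5 kcal/mol; this step belongs to those counted and lies at the lower edge of that span. For a further step that belongs to this class, the barrier in the gas phase plus 0.5 kcal/mol serves as the estimate of the one in the conductor-like model of toluene; the margin on that is 0.3 kcal/mol, the farthest that the span runs from its median; the margin is on the shift alone, not on how true the continuum model is; with 0.3 kcal/mol of margin on 0.5 kcal/mol, eight cases of ten share the sign of the shift, while its size runs from +0.2 kcal/mol to +0.7 kcal/mol: which way is settled, how far is not. Worked through for this step, 3.8 kcal/mol plus 0.5 kcal/mol equals 4.3 kcal/mol; the calculation in the conductor-like model of toluene gives 4.0 kcal/mol, so that 0.3 kcal/mol lies between the two, inside the margin; had nothing been added, only 0.2 kcal/mol would lie between the two: this step is served better without the rule.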